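Look at the groups on the reacting atoms in this reaction: `C[C:7]#[N+:8][S-:5].C[C:3](C)=[CH:9]c1ccoc1>>C[C:7]1=[N:8][S:5][C:3](C)(C)[C@H:9]1c1ccoc1`. The step drawn here, read from left to right, is a 1,3-dipolar cycloaddition of a nitrile sulfide to an alkene. What do you see on the left? In the nitrile sulfide, C7 carries a methyl group and is joined by a triple bond to N8, and N8 in turn carries S5. The formal charges stand on these last two atoms: plus on N8, minus on S5. The other partner is an alkene with two different ends. C3 carries two methyl groups and no hydrogen. C9 carries one hydrogen and a furan ring, attached through a ring carbon that has one other carbon between it and the ring oxygen. The atoms of the furan ring carry no labels, and none of its bonds changes in this step. Which atoms meet? Read the labels across the arrow. Two bonds form, one at each alkene carbon. C7, the carbon end of the nitrile sulfide, bonds to C9, the alkene carbon with the furan ring: C7-C9 forms. S5, the sulfur end, bonds to C3, the alkene carbon with the two methyl groups: S5-C3 forms. And the multiple bonds? C7-N8 is triple on the left and double on the right, and C9-C3 drops to a single bond. What is new in the product? It has a five-membered ring with no formal charges. C3 now bears S5 beside its two methyl groups, and C9 is a stereocentre as drawn, bearing C7, C3, its hydrogen and the furan ring. The geometries come from B3LYP-D3(BJ)/def2-SVP; the barriers, electronic energies in the gas phase, count from the separated molecules. 6.6 kcal/mol at B3LYP-D3(BJ)/def2-SVP, 10.8 kcal/mol at ωB97M-V/def2-TZVP: this step's barrier moves by +4.2 kcal/mol between the two. Eight of ten of the 453 steps of its class computed alike show a move between +4.1 kcal/mol and +6.2 kcal/mol, with a median of +5.1 kcal/mol: this step lies inside that span. In eight of ten or more of these steps the class's median, added to the barrier at B3LYP-D3(BJ)/def2-SVP, gave the barrier at ωB97M-V/def2-TZVP to within 1.1 kcal/mol: on a next step of the class computed alike allow for that much. For this step too the sum came within the allowance: 11.7 kcal/mol, 0.9 kcal/mol from its barrier at ωB97M-V/def2-TZVP.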